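Take `[H]/N=[C:2]1\[CH:4]=[CH:1][CH:8]1O>>N=[C:2]=[CH:4]/[CH:1]=[CH:8]/O`: C8-C2 has to be broken, and no new connection between atoms has to be made. What is called its class here: steps of two public data sets, computed anew, whose bonds form, break and change in order between the same elements and in the same pattern as this one's. Three bonds of the carbon frame also change: C1-C4 drops to a single bond, C2-C4 rises to a double bond, and C8-C1 rises to a double bond. The reactant is a neutral cyclobutene, a four-membered carbon ring that runs C2, C4, C1, C8 and back to C2. C4 and C1 carry the double bond of the ring and one hydrogen each. C2 bears no hydrogen; it holds a nitrogen outside the ring by a double bond, and that nitrogen has a hydrogen of its own, so the group is an imine. C8 is the saturated ring carbon, and it bears a hydroxy group and a hydrogen. Nitrogen and oxygen stand outside the bond changes: each keeps its hydrogen, and its bond to carbon has the same drawn order on both sides. No hydrogen changes its atom. At the saddle point the reacting atoms form a ring of four atoms: C8, C2, C4 and C1. The product is an open chain of four carbons, neutral as well, with nitrogen on one end and oxygen on the other. C2 and C8, neighbours in the ring, now stand at opposite ends of that chain. C2 now has two double bonds, one to nitrogen and one to C4, which makes a ketenimine. C8 now bears its hydroxy group on a double bond to C1, which makes an enol, with the hydroxy group trans to C4 as drawn. Both barriers are electronic energies in the gas phase, counted from the minimum at the reactant end of the path, on geometries from B3LYP-D3(BJ)/def2-SVP. From B3LYP/def2-SVP to B3LYP-D3(BJ)/def2-SVP this step's barrier goes from 26.9 kcal/mol to 27.0 kcal/mol: by +0.1 kcal/mol. Among the 40 steps of its class computed alike the median move is -0.4 kcal/mol; between -0.7 kcal/mol and -0.1 kcal/mol lie eight of ten: this step lies over the upper end of that span. Add the class's median to a barrier at B3LYP/def2-SVP: in eight of ten or more of these steps the sum lay within 0.3 kcal/mol of the barrier at B3LYP-D3(BJ)/def2-SVP; on a next step of the class allow for as much. For this step the sum is 26.5 kcal/mol and the barrier at B3LYP-D3(BJ)/def2-SVP 27.0 kcal/mol: 0.5 kcal/mol apart, outside the allowance; with nothing added the two barriers lie 0.1 kcal/mol apart; this step is one of the 40 steps counted.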